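In the step `C/[N:6]=[CH:9]/[O:5][C:7](=O)c1ccccc1>>C[N:6]([CH:9]=[O:5])[C:7](=O)c1ccccc1`, you have to make N6-C7 and break O5-C7. The step drawn here, read from left to right, is a Mumm rearrangement.

What do you have on the left? The reactant is an open chain with no ring in its reacting part. N6 carries a methyl group and a double bond to C9. C9 carries one hydrogen and a single bond to O5. O5 has a second single bond, to C7, and that carbon belongs to a benzoyl group: it has its own carbonyl oxygen and a phenyl ring. You can read O5 as the link between the two carbons C9 and C7.

And on the right? The product has N6 at its centre, with three groups on it: the methyl group, a formyl group and the benzoyl group. The formyl group consists of C9, its hydrogen and O5, which is now a carbonyl oxygen.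

What happens at C9? C9-O5 rises to a double bond, and C9-N6 drops to a single bond.

How many carbonyl groups can you count? One on the left, two on the right. Neither side carries a formal charge.

The two levels differ in how the energy is computed, not in the structures: the geometries are those of B3LYP-D3(BJ)/def2-SVP; reaction energies are differences between the reactant and the product, each at its lowest located minimum; all energies are electronic energies in the gas phase. For this step the calculation gives a reaction energy of -17.0 kcal/mol at B3LYP/def2-SVP and of -19.6 kcal/mol at B3LYP-D3(BJ)/def2-SVP: a shift of -2.6 kcal/mol. Over 147 counted steps of this class, the median shift is -2.5 kcal/mol, with eight of ten between -3.3 kcal/mol and -1.1 kcal/mol; this step is among those counted and lies inside that span. Given a further step of the class, the reaction energy at B3LYP-D3(BJ)/def2-SVP is estimated as the one at B3LYP/def2-SVP less 2.5 kcal/mol; 1.4 kcal/mol is the margin (how far that span reaches from its median); that margin is on the change of level alone. Worked on this step, -17.0 kcal/mol less 2.5 kcal/mol makes -19.5 kcal/mol; the value computed at B3LYP-D3(BJ)/def2-SVP is -19.6 kcal/mol, 0.1 kcal/mol away, inside the margin.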